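`Br[c:9]1[n:6][n:8][cH:2][n:3][n:7]1.CO[C:4]#[CH:10]>>CO[C:4]1=[CH:10][C@@H:2]2[N:8]=[N:6][C@@:9]1(Br)[N:7]=[N:3]2`

`CC(C)(C)[c:9]1[n:6][n:8][cH:2][n:3][n:7]1.CO[C:4]#[CH:10]>>CO[C:4]1=[CH:10][C@H:2]2[N:8]=[N:6][C@:9]1(C(C)(C)C)[N:7]=[N:3]2`

Read from left to right, both reactions drawn here are of one class: each is a Diels-Alder reaction of an azine with an alkyne.

One change separates the two structures: the bromo member has a bromine atom on C9, the tert-butyl member a tert-butyl group on that same carbon. Everything else is shared, so I only need to write it down once. The azine is a six-membered ring of four nitrogens and two carbons, running C9, N6, N8, C2, N3, N7 around the ring, with a hydrogen on C2. Its partner in both members is methoxyacetylene: C4 carries the methoxy group and C10 the terminal hydrogen. Two bonds form, C9-C4 and C2-C10, and no bond breaks in the drawing. Inside the ring, C9-N7, C9-N6, N3-C2 and N8-C2 each drop to a single bond, while N7-N3 and N6-N8 each rise to a double bond. The triple bond C4-C10 ends up double. Note the position of the changed group: directly on C9, a reacting atom that gains a bond. Each product is a bridged bicycle with C9 and C2 as bridgeheads, linked by three two-atom bridges: N6-N8, N7-N3 and C4-C10. The changed group stays on bridgehead C9, with the methoxy-bearing C4 as its neighbour.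

At 1.0 kcal/mol or less a gap counts as too close to call; every barrier below is an electronic energy at B3LYP-D3(BJ)/def2-SVP; no structure is optimised anew in the solvent model: the geometries are the gas-phase ones; a barrier means, for both members, the height above the separated molecules.

In the gas phase, the bromo member has a barrier of 9.7 kcal/mol and the tert-butyl member one of 14.7 kcal/mol, a gap of 5.0 kcal/mol with the bromo member as the lower.

The barriers in a conductor-like polarizable continuum model of toluene are 9.5 kcal/mol for the bromo member and 15.0 kcal/mol for the tert-butyl member; the gap is 5.5 kcal/mol, and the lower barrier is the bromo member's.

The barriers move by -0.2 kcal/mol for the bromo member and by +0.3 kcal/mol for the tert-butyl member between the gas phase and the conductor-like model of toluene; the tert-butyl member's barrier less the bromo member's makes a gap of +5.0 kcal/mol before the change and of +5.5 kcal/mol after, a move of 0.5 kcal/mol.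

Over 150 counted pairs, made of 119 reactions of this class, a single barrier moves by a median of 0.2 kcal/mol, the gap of a pair by a median of 0.2 kcal/mol, signs left aside; eight of ten gaps stay within 0.5 kcal/mol; of the 74 pairs with a called gap in the gas phase the order is the same in the conductor-like model of toluene for 60, the other way round for none and too close to call for 14; the class's count takes in this pair too.

For a further pair of this class, the gap in the gas phase carries over to the conductor-like model of toluene as it is, within 0.5 kcal/mol in eight cases of ten; a barrier by itself moves by 0.2 kcal/mol in the median, no further than a gap (0.2 kcal/mol); these numbers are on the change of medium alone, not on how true the continuum model is.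

This pair's gap moves by 0.5 kcal/mol, within the allowance of 0.5 kcal/mol; the order of the two holds, with the bromo member the lower in the gas phase as in the conductor-like model of toluene.

How often such an estimate holds was counted on some computed cases of the class; for further cases it may hold less often.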